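`FC(F)(F)O/[C:6](=[CH:9]\COC[CH:3]=[CH2:2])[CH:1]=[CH2:5]`

Start with the substituents as drawn. C6 bears a trifluoromethoxy group through its oxygen, and it stands at an inner position of the chain C5, C1, C6, C9. C9 carries a methylene group, which continues through an ether oxygen and a second methylene group to C3. C5 and C2 are bare methylene ends. The step as drawn is `FC(F)(F)O/[C:6](=[CH:9]\COC[CH:3]=[CH2:2])[CH:1]=[CH2:5]>>FC(F)(F)O[C:6]1=[CH:1][CH2:5][CH2:2][C@H:3]2COC[C@H:9]21`.

The step drawn here, read from left to right, is an intramolecular Diels-Alder reaction.

Two bonds form, C9-C3 and C5-C2. C6-C1 rises to a double bond, while C9-C6, C1-C5 and C3-C2 each drop to a single bond. The drawn product holds a six-membered carbocycle fused to a five-membered ring that contains the ether oxygen.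

The forecaster reasoned that the trifluoromethoxy group would donate only weakly into the diene. It expected the alkene C3-C2 to bring no activation at all. Without strong polarization, the path should run in a single stage through one transition state. The forecaster pictured that transition state as central on the path, with both new bonds partly formed. The forecaster expected C9-C3 to change before C5-C2 because the short tether would hold that pair close and the oxygen on C6 would enlarge the orbital lobe at C9. The forecaster judged that the weakly activated diene, the unactivated alkene and the forced closure of the tether would all add to the barrier.

The calculation traces the path from its reactant end. The level is B3LYP-D3(BJ)/def2-SVP in the gas phase, the energies are given in electronic energy and a barrier is counted from the minimum at the reactant end of the path, unless something else is named. The bond orders are of Wiberg's kind, in the IAO basis. The four atoms to watch are C9, C3, C5 and C2. 2% of the way along the stretch of the path in which the bonds change, the electronic energy at B3LYP-D3(BJ)/def2-SVP in the gas phase lies 8.8 kcal/mol above the minimum at the reactant end of the path; C9-C3 measures 2.68 Å (bond order 0.05), C5-C2 measures 2.71 Å (0.06).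

Where does the transition state lie? The transition state lies at 43% of the stretch of the path in which the bonds change. For the position of that saddle point, the blind forecast that the transition state would be central does not hold: early or late is judged here by the bond orders: on average the two forming bonds have come 34% of their way at the transition state (early under 40%, late over 60%), which makes it early; the place on the way, in per cent of the stretch, is a second measure.

How high is the saddle point? It carries a 23.8 kcal/mol barrier above the minimum at the reactant end of the path, in electronic energy at ωB97M-V/def2-TZVP//B3LYP-D3(BJ)/def2-SVP in the gas phase and an 18.5 kcal/mol barrier above the minimum at the reactant end of the path, in electronic energy at B3LYP-D3(BJ)/def2-SVP in the gas phase. The blind forecast of 27.0 kcal/mol for the barrier in electronic energy above the minimum at the reactant end of the path at B3LYP-D3(BJ)/def2-SVP in the gas phase was 8.5 kcal/mol too high.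

Do C9-C3 and C5-C2 change together or one after the other? C9-C3 is half changed at 55% of the stretch of the path in which the bonds change, and C5-C2 is half changed at 50% of that stretch. As to the sequence, the blind forecast that C9-C3 would change before C5-C2 along the path stays open: the calculation does not settle it. The forecast that the path would run in one stage holds: the path has a single stage.

C9-C3 and C5-C2 come up once more at the close of the stretch. 98% of the way along the stretch of the path in which the bonds change, the electronic energy at B3LYP-D3(BJ)/def2-SVP in the gas phase lies 24.3 kcal/mol below the minimum at the reactant end of the path; C9-C3 measures 1.72 Å (bond order 0.90), C5-C2 measures 1.60 Å (0.97). The point at 98% of that stretch is not the path's end: its energy stands 16.5 kcal/mol above the minimum at the product end of the path. The calculation gives a reaction energy of -40.8 kcal/mol between the minima at the two ends of the path, in electronic energy at B3LYP-D3(BJ)/def2-SVP in the gas phase.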